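The drawing, `O=[N+]([O-])c1ccc(-c2ccc[c:2](-[c:5]3[n:3][o:1][c:4](=O)[o:8]3)c2)cc1>>O=[C:4]=[O:1].O=[N+]([O-])c1ccc(-c2ccc[c:2]([N:3]=[C:5]=[O:8])c2)cc1`, puts an aryl ring on C5 of a five-membered ring. C2 is the aryl carbon bonded to C5, and a para-nitrophenyl group stands on that aryl ring, meta to C2. The five-membered ring runs from C5 to N3, from N3 to O1, from O1 to the carbonyl carbon C4, from C4 to O8, and from O8 back to C5.

As drawn, from left to right, this step is a loss of carbon dioxide from a dioxazolone to an isocyanate (the Lossen type).

On the right of the arrow, C4 and O1 stand in carbon dioxide with the old carbonyl oxygen. C5 is the middle carbon of the isocyanate, bonded to N3 and O8, and C2 sits on N3. Reading the two sides against each other, C2-N3 forms, and C2-C5, N3-O1 and C4-O8 break.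

The forecaster reasoned that the distant nitro group would make the aryl ring a slightly poorer migrating group. The forecaster thought that the barrier would stem from breaking a weak nitrogen-oxygen bond and a strong carbon-oxygen bond while the new carbon-nitrogen bond was still poorly formed. It reasoned that the gain from the two new cumulated systems would come late. The forecaster pictured the ring opening running ahead of the aryl shift. It expected C4-O8 to be stretched beyond a normal single bond and C2-N3 to remain a long contact with little of its final bond order. It also expected C4-O8 to be further along than C2-N3.

Now the real geometry. The reactant has a C2-C5 distance of 1.46 Å at the reactant end of the path, an N3-O1 distance of 1.40 Å and a C4-O8 distance of 1.38 Å. The saddle point on the way to the products shows C2-N3 at 2.15 Å and C2-C5 at 1.53 Å and N3-O1 at 1.93 Å and C4-O8 at 2.16 Å at the transition state.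

The forecast of 2.15 Å for C2-N3 was exactly right, which counts as a hit.

The forecast of 1.85 Å for C4-O8 was 0.31 Å too short.

Bond orders come next, and charges are IAO charges and bond orders are Wiberg bond orders in the IAO basis, at B3LYP-D3(BJ)/def2-SVP. C4-O8 has covered 81% of the way to its product bond order at the transition state, and C2-N3 has covered 14% of the way to its product bond order. N3-O1 has covered 65% of the way to its product bond order, and C2-C5 has covered 20% of the way to its product bond order.

The blind forecast that C4-O8 would be further along than C2-N3 at the transition state holds: at the transition state, C2-N3 is less advanced than C4-O8.

On timing, along the path N3-O1 changes before C2-N3, and along the path C2-C5 lags behind C4-O8. Along the path the bonds change in one stage, and the four forming and breaking bonds have made 45% of their change in bond order on average at the transition state. The transition state is central, with a synchronicity of 0.59 at the transition state.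

What moves in the motion that carries the molecule over the top? The saddle point has a single imaginary frequency of 402i cm-1. Of the stretching of the four forming and breaking bonds in the imaginary mode, N3-O1 makes up 44%, and of the stretching of the four forming and breaking bonds in the imaginary mode, C2-C5 makes up 1%.

What happens to the charge on the oxygen that C4 lets go? The calculation has O8 with a charge of -0.30 e at the reactant end of the path, then O8 with a charge of -0.47 e at the transition state.

That leaves the question a bench chemist asks about any fragmentation: how high is the climb? The level is ωB97M-V/def2-TZVP//B3LYP-D3(BJ)/def2-SVP in the gas phase and the energies are given in electronic energy, unless something else is named; a barrier is counted from the minimum at the reactant end of the path. The computed climb is a barrier of 44.9 kcal/mol in electronic energy above the minimum at the reactant end of the path at ωB97M-V/def2-TZVP//B3LYP-D3(BJ)/def2-SVP in the gas phase.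

The blind forecast of 36.0 kcal/mol for the barrier in electronic energy above the minimum at the reactant end of the path at ωB97M-V/def2-TZVP//B3LYP-D3(BJ)/def2-SVP in the gas phase was 8.9 kcal/mol too low.

The step ends with a -41.3 kcal/mol reaction energy in electronic energy between the minima at the two ends of the path at ωB97M-V/def2-TZVP//B3LYP-D3(BJ)/def2-SVP in the gas phase.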